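Begin with what the forecaster could see: the two structures, the bonds that change, the level and the medium, and not one number of the calculation. You start from the same place, so look at the board. The step as drawn is `CCS/[CH:7]=[CH:5]/[CH:1]=[CH2:2].FC[CH:8]=[O:9]>>CCS[C@H:7]1[CH:5]=[CH:1][CH2:2][C@@H:8](CF)[O:9]1`.

As drawn, from left to right, this step is a hetero-Diels-Alder reaction of a diene with a heterodienophile.

Partner A is `[CH2:2]=[CH:1]/[CH:5]=[CH:7]/SCC`, which bears C1, C2, C5 and C7, and partner B is `[O:9]=[CH:8]CF`, which bears C8 and O9. Read the labels with care. C2 is the methylene end of the chain and C7, at the other end, carries the ethylthio group. C8 is the aldehyde carbon, O9 is its oxygen, and the fluoromethyl group stands on C8. Two bonds form, C2-C8 and C7-O9, and they close a six-membered ring that holds O9. C1-C5 rises to a double bond, while C2-C1, C5-C7 and C8-O9 each drop to a single bond.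

What would you expect from these structures alone? The forecaster reasoned that the sulfur lone pair would push density through the diene toward C2. C2 should then attack C8 as the nucleophilic end. O9 should close onto C7 because sulfur would stabilise a positive charge there. The forecaster thought the fluoromethyl group would make C8 more electrophilic and lower the barrier. It reasoned that only the carbon-carbon bond would be well formed at the saddle point. The carbon-oxygen contact should remain the longer of the two distances. The forecaster concluded that the transition state would be early. It guessed one figure for the barrier and one for each of the two lengths.

Now turn to the calculation, and begin with the frontier orbitals. Which pairing has the narrower spacing? The gap from the HOMO of partner A to the LUMO of partner B at B3LYP-D3(BJ)/def2-SVP, 4.3 eV, is smaller than the gap from the HOMO of partner B to the LUMO of partner A at B3LYP-D3(BJ)/def2-SVP, 6.5 eV.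

How high is the climb? Here the level is B3LYP-D3(BJ)/def2-SVP in the gas phase, energies are told in electronic energy and a barrier is measured from the separated molecules, save where something else is named. One answer is a barrier that comes to 13.4 kcal/mol in electronic energy above the separated molecules at M06-2X/6-31G(d)//B3LYP-D3(BJ)/def2-SVP in the gas phase. A second is a barrier that comes to 15.5 kcal/mol in electronic energy above the separated molecules at ωB97X-D/6-311+G(d,p)//B3LYP-D3(BJ)/def2-SVP in the gas phase. A third is a barrier that comes to 16.7 kcal/mol in electronic energy above the separated molecules at ωB97M-V/def2-TZVP//B3LYP-D3(BJ)/def2-SVP in the gas phase. What is the climb made of at the home level? The 21.4 kcal/mol of electronic energy to distort partner A, the 17.5 kcal/mol of electronic energy to distort partner B and the electronic interaction energy of -29.2 kcal/mol between them add up to the barrier of 9.7 kcal/mol in electronic energy above the separated molecules at B3LYP-D3(BJ)/def2-SVP in the gas phase. The blind forecast of 14.0 kcal/mol for the barrier in electronic energy above the separated molecules at B3LYP-D3(BJ)/def2-SVP in the gas phase lies 4.3 kcal/mol over the calculated value.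

And the far side of the pass? The balance of the whole step is a reaction energy of -30.6 kcal/mol in electronic energy between the separate, relaxed molecules of the two sides at B3LYP-D3(BJ)/def2-SVP in the gas phase.

Now go to the saddle point itself, a structure with a single imaginary frequency of 449i cm-1. Which motion does that mode carry? C2-C8 makes up 87% of the stretching of the two forming bonds in the imaginary mode.

Take the carbon-carbon contact, where the optimised structure has a C2-C8 distance of 1.89 Å at the transition state. The forecast of 2.05 Å for C2-C8 is 0.16 Å longer than the calculated value.

Next comes the carbon-oxygen contact, with a C7-O9 distance of 2.33 Å. The forecast of 2.70 Å for C7-O9 is 0.37 Å longer than the calculated value.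

For scale, compare the finished ring, which has a C2-C8 distance of 1.53 Å at the product end of the path and a C7-O9 distance of 1.40 Å.

Lengths are one measure, and electrons give you another. The bond orders are of Wiberg's kind, in the IAO basis and the charges are IAO charges. Where does the charge go on the way up? Partner A has given up 0.31 e of charge at the transition state, and partner B has taken up 0.31 e of charge at the transition state.

How far have the new bonds come? The saddle point carries a bond order of 0.55 for C2-C8 at the transition state and a bond order of 0.21 for C7-O9. Within the chain of partner A you find a bond order of 1.44 for C1-C5, a bond order of 1.34 for C2-C1 and a bond order of 1.44 for C5-C7. The carbonyl bond of partner B stands at a bond order of 1.40 for C8-O9.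

Put those against the full distance. C2-C8 has covered 55% of the way to its product bond order. C7-O9 has covered 21% of the way to its product bond order. The two forming bonds have made 38% of their change in bond order on average. One further figure for the pair is a synchronicity of 0.55 at the transition state.

What about the route? The path has a single stage, and along the path C2-C8 changes before C7-O9.

That leaves the look of the transition state. The blind forecast that the transition state would be early holds: this is an early transition state.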